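`C[N-:7][N+:9]#[C:4]C#N.CS(=O)(=O)[C:6]#[N:1]`

How does the step change when the cyano group on C4 gives way to a propyl group?

That swap is the one change between the two structures, and everything else stays as it is. The cyano member starts from `C[N-][N+]#CC#N`, the propyl member from `CCCC#[N+][N-]C`, and both meet the same partner, `CS(=O)(=O)C#N`. Here is the cyano reaction with its reacting atoms labelled: `C[N-:7][N+:9]#[C:4]C#N.CS(=O)(=O)[C:6]#[N:1]>>CS(=O)(=O)[c:6]1[n:7](C)[n:9][c:4](C#N)[n:1]1`. Read the labels along the chain of the varied molecule: N7 carries a methyl group, N9 stands between N7 and C4, and C4 carries the group we changed. In the partner, C6 carries the methylsulfonyl group and is triply bonded to N1. Two bonds form, C4-N1 and N7-C6, and a ring of five atoms closes. C4-N9 and N1-C6 are drawn as triple bonds in the reactants and as ring bonds in the product. The varied group stands directly on an atom that gains a bond.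

What does the swap do to the barrier? Does the bond at C4 come along differently from the one at N7? How evenly do the two new bonds grow, and where does the step end?

The setting, unless another is named: electronic energy, ωB97M-V/def2-TZVP//B3LYP-D3(BJ)/def2-SVP, the gas phase, with a barrier measured from the complex of the two partners. On the barrier itself, going from the cyano member to the propyl member lowers the barrier in electronic energy above the complex of the two partners at ωB97M-V/def2-TZVP//B3LYP-D3(BJ)/def2-SVP in the gas phase by 4.0 kcal/mol, from 7.3 kcal/mol to 3.3 kcal/mol.

Now the two transition states, one at a time. The bond orders are of Wiberg's kind, in the IAO basis, at B3LYP-D3(BJ)/def2-SVP. The bond to ask about is C4-N1, on the carbon that carries the varied group, and then N7-C6, at the other end of the chain. Setting the two members side by side, the two members are about the same in the mean share of their change in bond order that the two forming bonds have made, the share of its change in bond order that C4-N1 has made and the share of its change in bond order that N7-C6 has made, all at the transition state. As for the place on the path, the transition state is early in both members. Inside the cyano member, at the transition state of the cyano member, N7-C6 and C4-N1 are about equally far along.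

Next, the evenness of the two new bonds. The synchronicity at the transition state of the propyl member, 0.68, is smaller than that at the transition state of the cyano member, 0.85.

And the end of the path? The reaction energy in electronic energy between the minima at the two ends of the path at ωB97M-V/def2-TZVP//B3LYP-D3(BJ)/def2-SVP in the gas phase for the cyano member, -90.9 kcal/mol, and that for the propyl member, -90.7 kcal/mol, are about the same.

A closing look at the barriers, now at the level that produced the geometries. The cyano member has a barrier of 5.6 kcal/mol in electronic energy above the complex of the two partners at B3LYP-D3(BJ)/def2-SVP in the gas phase for the cyano member. The propyl member has a barrier of 3.2 kcal/mol in electronic energy above the complex of the two partners at B3LYP-D3(BJ)/def2-SVP in the gas phase for the propyl member.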